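`C[C:1](=[CH2:9])[C:5](C=O)=[N+:2]=[N-:7]`

A: Start with the groups as drawn. C5 carries a formyl group and the diazo unit, with N2 bound directly to C5 and N7 as the terminal atom of that unit. Next to C5 stands C1, which bears a methyl group and a double bond to the methylene end C9.

B: The reactant is an open chain with no ring, and C9 and N7 are the two ends of a run of five atoms: C9, C1, C5, N2, N7. Draw the step.

A: As drawn: `C[C:1](=[CH2:9])[C:5](C=O)=[N+:2]=[N-:7]>>C[C:1]1=[C:5](C=O)[N:2]=[N:7][CH2:9]1`

The step drawn here, read from left to right, is a 1,5-electrocyclisation of a vinyldiazo compound to a 3H-pyrazole.

B: Name the bonds that the drawing changes.

A: C9-N7 forms, and it is the one new bond. C9-C1 drops to a single bond. C1-C5 rises to a double bond, and C5-N2 drops to a single bond. The product holds one ring, and that ring has five atoms.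

B: The formyl group stays outside the ring, then, on C5, and the methyl group stays on C1. The reactant drawing puts a formal plus charge on N2 and a formal minus charge on N7. The product drawing carries neither charge, and it shows the two nitrogens joined by a double bond, as the reactant does.

A: Right. Now the path itself. For this walk, energies are given in electronic energy at B3LYP-D3(BJ)/def2-SVP in the gas phase and a barrier is counted from the minimum at the reactant end of the path, unless something else is named; charges are IAO charges and bond orders are Wiberg bond orders in the IAO basis.

B: Begin with the pair C9 and N7.

A: Look at that pair here: once 25% of the stretch of the path in which the bonds change lies behind, the electronic energy at B3LYP-D3(BJ)/def2-SVP in the gas phase has come to 21.9 kcal/mol above the minimum at the reactant end of the path; C9-N7 measures 2.35 Å (bond order 0.23).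

B: Where does the transition state lie?

A: In the calculation, 45% of the stretch of the path in which the bonds change lies before the transition state.

B: How far has the bond change come at that saddle point?

A: Judged by how far the bond change has come at the transition state, 42% (under 40% early, over 60% late), the transition state is central; the per cent of the stretch says where it lies on the way, which is another measure.

B: How high is the saddle point?

A: The computed climb comes out as a barrier of 25.4 kcal/mol in electronic energy above the minimum at the reactant end of the path at B3LYP-D3(BJ)/def2-SVP in the gas phase, and beside it stands a barrier of 26.6 kcal/mol in electronic energy above the minimum at the reactant end of the path at ωB97M-V/def2-TZVP//B3LYP-D3(BJ)/def2-SVP in the gas phase.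

B: At what point of the stretch does C9-N7 reach the midpoint of its change?

A: C9-N7 has made half of its change by 51% of the stretch of the path in which the bonds change. Along the path the bonds change in one stage.

B: What do C9 and N7 show on the far side of the transition state?

A: For that pair, once 75% of the stretch of the path in which the bonds change lies behind, the electronic energy at B3LYP-D3(BJ)/def2-SVP in the gas phase has come to 15.9 kcal/mol above the minimum at the reactant end of the path; C9-N7 measures 1.84 Å (bond order 0.81). From the point at 75% of that stretch the energy has 19.9 kcal/mol yet to fall to the minimum at the product end of the path. The step has a -4.0 kcal/mol reaction energy in electronic energy between the minima at the two ends of the path at B3LYP-D3(BJ)/def2-SVP in the gas phase.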